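The forecaster had the drawn structures, the bonds that change, the level of theory, the medium and the question asked. It had no number from the calculation: no energy, no length, no bond order. The step as drawn is `[CH2:9]=[O+:7][O-:2].C1CC([CH:5]=[CH2:6])C1>>C1CC([C@@H:5]2[O:2][O:7][CH2:9][CH2:6]2)C1`. As drawn, from left to right, this step is a 1,3-dipolar cycloaddition of a carbonyl oxide to an alkene. Partner A is `[CH2:9]=[O+:7][O-:2]`, which bears O2, O7 and C9, and partner B is `[CH2:6]=[CH:5]C1CCC1`, which bears C5 and C6.

Read the drawing the way you would read any scheme at the bench. C5 carries the cyclobutyl group, and C6 is the plain methylene end of the alkene. C9 is the methylene end of the dipole, O2 is its terminal oxygen, and O7 sits between them. Two bonds form, C9-C6 and O2-C5. C9-O7 drops to a single bond, and C6-C5 drops to a single bond. The product holds a five-membered ring with two neighbouring oxygens, and the four-membered ring comes through untouched.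

From these structures the forecaster reasoned that a carbonyl oxide should be a reactive partner for a simple alkene. It expected the alkyl group on the alkene to help a little further. The forecaster guessed a figure for the barrier on that reasoning. The forecaster argued that the step should release a great deal of energy, since weak bonds of the dipole and the alkene would be traded for two new single bonds. It concluded that the transition state should be early, with both new bonds still long. The forecaster expected the two new bonds to differ at that point. It reasoned that C9 should be the more electrophilic end of the dipole and that C6 should be the more nucleophilic and accessible end of the alkene. It expected C9-C6 to be the shorter contact and O2-C5 the longer one. The forecaster guessed a length for each.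

Now the energies. Barriers are counted from the separated molecules; unless something else is named they are given in electronic energy, in the gas phase, at ωB97M-V/def2-TZVP//B3LYP-D3(BJ)/def2-SVP. How high is the climb to the saddle point? Starting from the complex, the calculation gives a barrier of 1.8 kcal/mol in electronic energy above the complex of the two partners at ωB97M-V/def2-TZVP//B3LYP-D3(BJ)/def2-SVP in the gas phase. Starting from the separated partners, the step has a barrier of -2.6 kcal/mol in electronic energy above the separated molecules at ωB97M-V/def2-TZVP//B3LYP-D3(BJ)/def2-SVP in the gas phase. The blind forecast of 6.0 kcal/mol for the barrier in electronic energy above the separated molecules at ωB97M-V/def2-TZVP//B3LYP-D3(BJ)/def2-SVP in the gas phase lies 8.6 kcal/mol over the calculated value. The separated molecules first bind to a complex that lies 4.4 kcal/mol below them; the saddle point lies above that complex and below the separated molecules: hence the minus sign.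

Across the whole step there is a -73.1 kcal/mol reaction energy in electronic energy between the separate, relaxed molecules of the two sides at ωB97M-V/def2-TZVP//B3LYP-D3(BJ)/def2-SVP in the gas phase. What do the partners pay to reach their shapes at the saddle point? The electronic distortion energy of partner A at B3LYP-D3(BJ)/def2-SVP in the gas phase, 2.4 kcal/mol, and that of partner B, 3.0 kcal/mol, are about the same. Against that cost stands an electronic interaction energy of -11.2 kcal/mol between the two distorted partners at the transition state at B3LYP-D3(BJ)/def2-SVP in the gas phase.

Next, the orbitals. Partner A has the HOMO of partner A at -6.7 eV at B3LYP-D3(BJ)/def2-SVP and the LUMO of partner A at -2.6 eV at B3LYP-D3(BJ)/def2-SVP. Partner B has the HOMO of partner B at -6.9 eV at B3LYP-D3(BJ)/def2-SVP and the LUMO of partner B at 0.3 eV at B3LYP-D3(BJ)/def2-SVP. The gap from the HOMO of partner B to the LUMO of partner A at B3LYP-D3(BJ)/def2-SVP, 4.3 eV, is smaller than the gap from the HOMO of partner A to the LUMO of partner B at B3LYP-D3(BJ)/def2-SVP, 7.1 eV.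

Does any charge actually move between the partners? The bond orders are of Wiberg's kind, in the IAO basis and the charges are IAO charges, at B3LYP-D3(BJ)/def2-SVP. The transfer comes out like this: partner A has taken up 0.06 e of charge at the transition state, and partner B has given up 0.06 e of charge at the transition state. On the atoms of the new oxygen-carbon contact, the calculation has a charge of -0.09 e on C5 at the reactant end of the path and a charge of -0.06 e on C5 at the transition state. Beside these stand a charge of -0.43 e on O2 at the reactant end of the path and a charge of -0.42 e on O2 at the transition state.

Now the new bonds themselves, at the endo transition state that the calculation located. The carbon-carbon contact ends with C9-C6 at 1.54 Å at the product end of the path and passes through C9-C6 at 2.51 Å at the transition state. The forecast of 2.20 Å for C9-C6 is 0.31 Å shorter than the calculated value. The oxygen-carbon contact ends with O2-C5 at 1.43 Å at the product end of the path and passes through O2-C5 at 2.56 Å at the transition state. The forecast of 2.40 Å for O2-C5 is 0.16 Å shorter than the calculated value.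

Bond orders tell the same structure in another currency. The new contacts show a C9-C6 bond order of 0.18 and an O2-C5 bond order of 0.13. The bonds being given up show a C9-O7 bond order of 1.46 and a C6-C5 bond order of 1.76. Put as progress, C9-C6 has covered 14% of the way to its product bond order, and O2-C5 has covered 11% of the way to its product bond order. On average the two forming bonds stand at 12% of their change in bond order. The calculation also has a synchronicity of 0.87 at the transition state. At the transition state, C9-C6 and O2-C5 are about equally far along. That leaves the position of the saddle point on the path. The blind forecast that the transition state would be early holds: the saddle point is early.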